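Both molecules, `N#Cc1cccc([C:1]2=[CH:4][CH2:9][CH2:6]2)c1` and `Fc1c(F)c(F)c([C:1]2=[CH:4][CH2:9][CH2:6]2)c(F)c1F`, are built on the same four-membered carbon ring: C1 and C4 share the ring double bond, and C9 and C6 are its two methylene carbons. In the step `N#Cc1cccc([C:1]2=[CH:4][CH2:9][CH2:6]2)c1>>N#Cc1cccc([C:1]([CH:4]=[CH2:9])=[CH2:6])c1`, C9-C6 breaks, C9-C4 rises to a double bond, C1-C6 rises to a double bond and C4-C1 drops to a single bond. The ring opens to a diene that carries the aryl group on C1. That aryl group is the one change: 3-cyanophenyl in one member, pentafluorophenyl in the other. It stands on an atom whose two ring bonds both change order, and C1 is bonded to C6, one end of the breaking bond.

The forecaster reasoned that the aryl group would influence the barrier indirectly, through conjugation and electron withdrawal. It reasoned that the meta cyano group would act mainly inductively on a flat, conjugating ring. The forecaster expected the ortho fluorines of the pentafluorophenyl group to twist that ring out of the alkene plane. That twist should persist or worsen at the transition state, and the ring would then give less conjugative stabilization. The forecaster mistakenly held that strong withdrawal from a carbon building electron density should not help either, though withdrawal normally stabilizes such a carbon. The forecaster concluded that the pentafluorophenyl member would have the slightly higher barrier, and that the difference would be small because the aryl group would be remote from the breaking bond.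

What follows is electronic energy at ωB97M-V/def2-TZVP on geometries from B3LYP-D3(BJ)/def2-SVP in the gas phase wherever nothing else is named, with each barrier counted from the reactant at its lowest located minimum. On the order of the two members, the blind forecast that the 3-cyanophenyl member would have the lower barrier holds: the barrier in electronic energy above the reactant at its lowest located minimum at ωB97M-V/def2-TZVP//B3LYP-D3(BJ)/def2-SVP in the gas phase for the 3-cyanophenyl member, 37.1 kcal/mol, is lower than that for the pentafluorophenyl member, 38.7 kcal/mol. On the size of the gap, the blind forecast of 1.2 kcal/mol for the gap by which the 3-cyanophenyl member would lie below the other, both barriers taken in electronic energy above the reactant at its lowest located minimum at ωB97M-V/def2-TZVP//B3LYP-D3(BJ)/def2-SVP in the gas phase, came out 0.4 kcal/mol too small, which counts as a hit. Going from the 3-cyanophenyl group to the pentafluorophenyl group on C1, the barrier in electronic energy above the reactant at its lowest located minimum at ωB97M-V/def2-TZVP//B3LYP-D3(BJ)/def2-SVP in the gas phase of the pentafluorophenyl member lies 1.6 kcal/mol above that of the 3-cyanophenyl member.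

The next place to look is the saddle point of each member, beginning with the two end atoms of the breaking bond. The bond orders are of Wiberg's kind, in the IAO basis and the charges are IAO charges, at B3LYP-D3(BJ)/def2-SVP. The two members are about the same in the charge on C9 and the charge on C6, all at the transition state. On position along the path, the transition state is central in both members. The step ends at the diene in each member, and the reaction energy in electronic energy between the separate, relaxed molecules of the two sides at ωB97M-V/def2-TZVP//B3LYP-D3(BJ)/def2-SVP in the gas phase for the 3-cyanophenyl member, -4.8 kcal/mol, and that for the pentafluorophenyl member, -4.0 kcal/mol, are about the same. Read at the level that supplied the geometries, the barrier in electronic energy above the reactant at its lowest located minimum at B3LYP-D3(BJ)/def2-SVP in the gas phase for the pentafluorophenyl member, 36.9 kcal/mol, is higher than that for the 3-cyanophenyl member, 35.4 kcal/mol.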